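`COC[C:3]1=[CH:1][C:9](=O)[C@@H:5]1C#N`

How does this four-membered ring come apart, and how high is the climb on the way?

Start with what is drawn. The ring holds four atoms: C3, C1, C9 and C5. C5 carries the cyano group and one hydrogen, and it is joined to the carbonyl carbon C9 on one side and to C3 on the other. C3 carries the methoxymethyl group and has a double bond to C1, which bears a hydrogen. With the atoms labelled, the step reads `COC[C:3]1=[CH:1][C:9](=O)[C@@H:5]1C#N>>COC/[C:3]([CH:1]=[C:9]=O)=[CH:5]/C#N`.

The step drawn here, read from left to right, is an electrocyclic ring opening of a cyclobutenone to a vinylketene.

Now compare the two sides, one bond at a time. C9-C5 breaks, so the ring is gone on the right. C3-C5 rises to a double bond, and it carries the cyano group on its C5 end. C1-C3 drops to a single bond. C9-C1 rises to a double bond, and C9 ends as the middle carbon of the ketene. Only one bond is drawn as breaking, and none is drawn as forming from nothing, so everything else is a shift of bond order along the same chain of atoms.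

Suppose you had only these structures in hand. From them one would expect three things. The forecaster reasoned that the cyano group on C5 should ease the breaking of C9-C5. The forecaster thought the methoxymethyl group on C3 would act as a spectator. The forecaster expected the opening of the four-membered ring to help as well, and it concluded that the barrier should come out somewhat below that of the bare cyclobutenone. The forecaster judged that the transition state should be central. The forecaster pictured C9-C5 stretched but short of full separation there. The forecaster reasoned that bond breaking and the shift of electrons would be coupled in one concerted motion, so that the path should run in one stage through a single transition state.

Let us walk the path and see. One convention to keep in mind as we go: the level is B3LYP-D3(BJ)/def2-SVP in the gas phase and the energies are given in electronic energy, unless something else is named; a barrier is counted from the minimum at the reactant end of the path. A second note, for the bonds: the bond orders are of Wiberg's kind, in the IAO basis.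

The bond to watch is C9-C5, the one that breaks. How long is it partway up the climb?

24% into the stretch of the path in which the bonds change, the electronic energy at B3LYP-D3(BJ)/def2-SVP in the gas phase stands at 13.0 kcal/mol above the minimum at the reactant end of the path; C9-C5 is 1.86 Å long (bond order 0.67).

Keep your eye on that same bond as we go on. By what point on the path has it gone through the middle of its change?

C9-C5 reaches half of its change at 49% of the stretch of the path in which the bonds change.

And where is the top of the path?

The transition state lies at 57% of that stretch. The blind forecast that the transition state would be central does not hold: judged by how far the bond changes have come, the transition state is late.

Next comes the question you asked about height. The climb to that top comes out as a barrier in electronic energy above the minimum at the reactant end of the path at B3LYP-D3(BJ)/def2-SVP in the gas phase that comes to 20.5 kcal/mol. Beside it stands a barrier in electronic energy above the minimum at the reactant end of the path at ωB97M-V/def2-TZVP//B3LYP-D3(BJ)/def2-SVP in the gas phase that comes to 23.5 kcal/mol. For the height, the blind forecast of 27.0 kcal/mol for the barrier in electronic energy above the minimum at the reactant end of the path at B3LYP-D3(BJ)/def2-SVP in the gas phase was 6.5 kcal/mol too high.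

And the profile between the two ends, how many stages does it have?

The blind forecast that the path would run in one stage holds: the path has a single stage.

Past the top, the breaking bond is worth one last look, since the ring is what you asked about.

95% into the stretch of the path in which the bonds change, the electronic energy at B3LYP-D3(BJ)/def2-SVP in the gas phase stands at 10.9 kcal/mol above the minimum at the reactant end of the path; C9-C5 is 2.51 Å long (bond order 0.11). At 95% of that stretch the path is not yet at its end: the energy there lies 21.0 kcal/mol above the minimum at the product end of the path. The step comes with a reaction energy in electronic energy between the minima at the two ends of the path at B3LYP-D3(BJ)/def2-SVP in the gas phase that comes to -10.1 kcal/mol.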